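Look first at what is drawn in `C=[C:3]([CH:1]=O)[C:9](C)(C)[CH3:4]`. C3 is an alkene carbon that carries three things: a terminal methylene end, the formyl carbon C1, and the quaternary carbon C9. C9 in turn bears three methyl groups, and one of these is C4. The products are `C=[C:3]=[C:9](C)C` and `O=[CH:1][CH3:4]`. Which bonds have to change? C9-C4 breaks, C4-C1 forms, and C3-C1 breaks. C9-C3, drawn single in the reactant, rises to a double bond in the product with its two cumulated double bonds. The reacting atoms C4, C9, C3 and C1 form a ring of four atoms at the transition state.

What would you say from the structures alone? A forecaster who saw no number pictured a methyl group swinging across from C9 to the formyl carbon. The forecaster reasoned that a migrating carbon bridges two centres poorly and should lose bonding at the midpoint. It reasoned that such a four-centre shift should be costly. The forecaster thought that the pull of the formyl carbon on the incoming methyl would take something off that cost, and it thought that the formation of two closed-shell fragments would do so as well. On the sequence, the forecaster argued that C1 should be engaged by the incoming methyl before it could let go of C3. The transition state was expected to lie midway, with the migrating carbon bridging both centres. The path was expected to run as a single continuous stage.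

Now follow the path itself. Two conventions come with it: bond orders are Wiberg bond orders in the IAO basis, and energies are given in electronic energy at B3LYP-D3(BJ)/def2-SVP in the gas phase, unless something else is named, and a barrier is counted from the minimum at the reactant end of the path.

Where does the top of the path lie? Watch the methyl carbon C4 there, between its old partner and its new one, and check the bond that holds the formyl group on C3: 48% into the stretch of the path in which the bonds change, the electronic energy at B3LYP-D3(BJ)/def2-SVP in the gas phase stands at 89.3 kcal/mol above the minimum at the reactant end of the path; C4-C1 is 1.94 Å long (bond order 0.55), C9-C4 is 2.44 Å long (0.25), C3-C1 is 1.53 Å long (0.89). The blind forecast that the transition state would be central holds: judged by how far the bond changes have come, the transition state is central.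

How high is that point? The path's own answer is a barrier of 89.3 kcal/mol in electronic energy above the minimum at the reactant end of the path at B3LYP-D3(BJ)/def2-SVP in the gas phase. A single-point energy on the same geometry yields a barrier of 94.7 kcal/mol in electronic energy above the minimum at the reactant end of the path at ωB97M-V/def2-TZVP//B3LYP-D3(BJ)/def2-SVP in the gas phase. As for the height, the blind forecast of 62.0 kcal/mol for the barrier in electronic energy above the minimum at the reactant end of the path at B3LYP-D3(BJ)/def2-SVP in the gas phase was 27.3 kcal/mol too low.

What is there to look at beyond the top? Turn your eye from the methyl group to the link between C3 and the formyl carbon. Further toward the products, 76% into the stretch of the path in which the bonds change, the electronic energy at B3LYP-D3(BJ)/def2-SVP in the gas phase stands at 68.0 kcal/mol above the minimum at the reactant end of the path; C4-C1 is 1.55 Å long (bond order 0.97), C9-C4 is 2.67 Å long (0.00), C3-C1 is 1.78 Å long (0.54).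

Do the bonds change one after the other? For the methyl's old bond and the formyl link, along the path C9-C4 changes before C3-C1. Turning to the new bond and the same link: the blind forecast that C4-C1 would change before C3-C1 along the path holds: along the path C4-C1 changes before C3-C1.

One question remains, and it concerns the form of the whole path. The forecast that the path would run in one stage holds: the path runs in one stage.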